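`C/[N+:1]([CH2-:5])=[CH:2]/[C:7](C)=O.c1cc([C:3]#[CH:8])ccn1>>C[N:1]1[CH2:5][CH:8]=[C:3](c2ccncc2)[C@@H:2]1[C:7](C)=O`

`C/[N+:1]([CH2-:5])=[CH:2]/[C:7](C)=O.N#CC[C:3]#[CH:8]>>C[N:1]1[CH2:5][CH:8]=[C:3](CC#N)[C@H:2]1[C:7](C)=O`

The pair shown is made of two reactions of a single class: each time, from left to right as drawn, a 1,3-dipolar cycloaddition of an azomethine ylide to an alkyne.

Both reactions start from one and the same azomethine ylide: N1 bears a methyl group and the methylene end C5, and it is double-bonded to C2, which bears an acetyl group through C7. The positive formal charge stands on N1, the negative one on C5. Beside the ylide on the left-hand side stands a terminal alkyne with the triple bond C3-C8, in which C8 bears hydrogen and C3 bears a group. The right-hand side of each reaction is one molecule, holding a five-membered ring of N1, C5, C8, C3 and C2. Two bonds form, C2-C3 and C5-C8. No bond is gone outright: the C3-C8 triple bond appears as a double bond in the ring, the double bond between N1 and C2 appears as a single bond, and the two formal charges are gone.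

The group that is changed is the one on C3. In the 4-pyridyl member it is a pyridine ring, joined to C3 through the ring carbon opposite the ring nitrogen. In the cyanomethyl member it is a methylene carbon bearing a cyano group, so the cyano group stands one atom removed from C3. On the left-hand side the group sits on C3, next to C8; on the right-hand side it sits on C3, between the ring atoms C2 and C8.

Lower means further towards the negative; at 1.0 kcal/mol or less apart, two reaction energies are too close to call; the four numbers rest on the structures optimised at B3LYP-D3(BJ)/def2-SVP; for both members the reaction energy is taken between the separate, relaxed molecules of the two sides, right-hand side less left-hand side; what is compared throughout is the electronic reaction energy in the gas phase.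

At B3LYP-D3(BJ)/def2-SVP the reaction energy of the 4-pyridyl member is -70.2 kcal/mol and that of the cyanomethyl member -73.3 kcal/mol: a difference of 3.1 kcal/mol, and the cyanomethyl member lies lower.

The reaction energies at ωB97M-V/def2-TZVP are -72.5 kcal/mol (the 4-pyridyl member) and -75.8 kcal/mol (the cyanomethyl member): a difference of 3.3 kcal/mol, and the cyanomethyl member lies lower.

The difference, the cyanomethyl member's reaction energy less the 4-pyridyl member's, is what a formal exchange would cost or give: the cyanomethyl member's reaction forwards together with the 4-pyridyl member's backwards.

The 4-pyridyl member's reaction energy shifts by -2.3 kcal/mol between B3LYP-D3(BJ)/def2-SVP and ωB97M-V/def2-TZVP; the cyanomethyl member's shifts by -2.5 kcal/mol; with its sign, the difference is -3.1 kcal/mol before and -3.3 kcal/mol after the change, 0.2 kcal/mol apart.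

From 582 reactions of this class 876 pairs were formed and counted: 0.9 kcal/mol is the median size of a difference's change, 3.6 kcal/mol that of a reaction energy's shift; in eight pairs out of ten the change is 2.0 kcal/mol or less; a lower member can be named at B3LYP-D3(BJ)/def2-SVP in 763 pairs: at ωB97M-V/def2-TZVP the same member is lower in 737, the other in 1, and the call is too close in 25; the pairs counted for the class include this pair.

In the case of one more pair from this class, take the difference as it stands at B3LYP-D3(BJ)/def2-SVP and use that value at ωB97M-V/def2-TZVP: eight pairs out of ten stay within 2.0 kcal/mol; the ranking is kept in 737 of 763 ranked pairs; for a single reaction energy the median shift is 3.6 kcal/mol: at least twice a difference's 0.9 kcal/mol; whether either level is right in itself, these counts do not say.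

The rule, applied to this pair, misses by 0.2 kcal/mol, within the 2.0 kcal/mol allowed; the ranking is the same both times: the cyanomethyl member lies lower at B3LYP-D3(BJ)/def2-SVP and at ωB97M-V/def2-TZVP.

How often such an estimate holds was counted on some computed cases of the class; for further cases it may hold less often.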